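Which bonds are made and broken in `COC(=O)C[N+:1]([B-:9](Cl)(Cl)[CH2:6][CH:5]=[CH2:4])=[CH2:3]>>COC(=O)C[N:1]([B:9](Cl)Cl)[CH2:3][CH2:4][CH:5]=[CH2:6]`, and what barrier does this step have? The step drawn here, read from left to right, is a transfer of the allyl group from boron to the imine carbon within the adduct of an allylborane with an imine, over a ring of six, giving an aminoborane. The bond to make is C4-C3 and the bond to break is C6-B9. In the reactant, N1 carries the formal positive charge and B9 the formal negative charge. N1 is doubly bonded to the methylene carbon C3, singly bonded to B9, and carries a methylene group that bears the methyl ester. B9 holds two chlorine atoms and the allyl group, joined through its methylene end C6; C5 is the inner alkene carbon and C4 the terminal one. In the product both formal charges are gone: B9 has three neighbours, N1 and the two chlorine atoms, and N1 has three neighbours too, B9, C3 and the ester-bearing methylene. N1-C3 drops to a single bond, C4-C5 drops to a single bond, and C5-C6 rises to a double bond. The new chain on N1 runs C3, C4, C5, C6, and its terminal alkene carbon C6 is the carbon that was bonded to boron. Barriers are told in electronic energy, at B3LYP-D3(BJ)/def2-SVP; each barrier stands above the reactant at its lowest located minimum; no structure was relaxed in a solvent model: each such model acts on the gas-phase geometries as they are. The path computed for this step runs through the boat saddle point. The barrier of this step is 12.6 kcal/mol in the gas phase, 14.5 kcal/mol in a conductor-like polarizable continuum model of toluene: the change of medium shifts the barrier by +1.9 kcal/mol. With 192 steps of this class counted, the median of the shifts is +1.1 kcal/mol, and +0.6 kcal/mol to +1.8 kcal/mol is the span of eight in ten; this step belongs to those counted and lies above that span. Turning to a further step of this class, the class's rule gives that step's barrier in the conductor-like model of toluene as the one in the gas phase plus 1.1 kcal/mol, the margin being 0.7 kcal/mol (so far does the span reach from its median); the margin speaks of the shift alone and leaves open whether the continuum model is right; the margin of this class is larger than half of its median shift (0.7 kcal/mol against 1.1 kcal/mol): in eight of ten counted steps the barrier shifts the same way, by +0.6 kcal/mol at one end and +1.8 kcal/mol at the other, so the class gives the direction and not the size. On the present step 12.6 kcal/mol plus 1.1 kcal/mol comes out at 13.7 kcal/mol; in the conductor-like model of toluene the calculation finds 14.5 kcal/mol, and that leaves 0.8 kcal/mol, outside the margin; without the 1.1 kcal/mol of the rule the gap is 1.9 kcal/mol.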